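A: Here is the molecule, drawn in full: `[NH:2]1[CH2:9][CH2:3][CH2:1][CH2:5][C@:7]1([CH2:8]S(c1ccc(cc1)OCc1c2c(nc(C)c1)cccc2)(=O)=O)[CH2:6]C(NO)=O`

B: Start at the methyl on the quinoline. The quinoline carries a methylene and an oxygen, which lead to a benzene ring, and opposite that oxygen on the ring sits the sulfonyl group.

A: And past the sulfur?

B: The sulfur holds C8, and C8 leads to C7, a quaternary carbon. C7 also carries C6, which leads on to the hydroxamic acid, and C7 belongs to the saturated ring C7-C5-C1-C3-C9-N2.

A: What moves in it?

B: The motion is a piperidine ring passing out of its chair.

A: Where do the groups on it stand?

B: In the chair, C8 on C7 is axial, C6 on C7 is equatorial and H2 on N2 is axial. A chair with an axial group need not be the lower of the ring's two chairs.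

A: The energies and structures were computed with OrbMol v2, which is a neural network potential.

B: The forecast came first, with only the drawing in hand.

B: The forecaster began from the unsubstituted ring, where leaving a chair passes through an eclipsed, partly flattened geometry, and took slightly reduced costs for this ring, as N2 eases a few torsional and gauche contacts. C7 seemed to matter most: C8 with its sulfonyl arm pressed against the axial hydrogens on the side of C1 and C9, and twisting was thought to swing it into a splayed position that relieved this strain and eased the end state. The same geminal crowding was expected to make eclipsing around C7 costly on the way through, so the barrier was judged to fall by less than the end state did. The forecaster also placed the nitrogen lone pair equatorial near the C6 arm, where the hydroxamic hydrogen could donate to it and hold the start, with that contact strained during the twisting. In the twist-boat, H2 was thought to approach a sulfonyl oxygen and win back some energy. These effects were taken to offset each other roughly, and the forecaster settled on a barrier near that of the plain ring and an end state somewhat under the plain ring's value.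

A: What shape does the ring take along the path?

B: The ring sets out as a chair and finishes as a twist-boat. At the top the total pucker of the ring comes to 0.61 Å; it is 0.52 Å in the chair and 0.73 Å in the twist-boat. The total of the bond angles around N2 reads 346° at the top, against about 335° in the chair and about 335° in the twist-boat.

A: Counting starts at the first minimum, in gas-phase electronic energy.

B: The path crosses a 10.2 kcal/mol barrier.

A: The path was traced from a single starting conformer.

B: The second minimum sits 5.0 kcal/mol above the first. The profile also gives 5.2 kcal/mol for the reverse step.

A: The potential imitates ωB97M-V with def2-TZVPD.

B: The forecast of 9.8 kcal/mol for the barrier was 0.4 kcal/mol too low.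

A: The guess for end minus start, 4.5 kcal/mol, turned out 0.5 kcal/mol too low.

B: This is the first leg of a ring inversion; the way on to the other chair was not computed.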